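The forecaster's first thought on seeing `C[CH:8](C(N)=O)[C-:3]=[NH2+:6]` was that the drawn charges would hide something else. The forecaster pictured C3 as a centre carrying a filled orbital of its own, and it reasoned that N6 would feed its lone pair into the other, formally empty orbital on C3. The forecaster thought of the step as a hydrogen shift between neighbouring carbons, with H8 expected to bridge C8 and C3 in a three-centre arrangement.

For my own reference, what the drawings say. In the reactant C8 carries a methyl group, the primary amide group, H8 and C3. C3 is drawn with a negative charge and a double bond to N6, which is drawn positive. In the product `C/[C:8](C(N)=O)=[CH:3]/[NH2:6]` the former H8 sits on C3. So C8-H8 breaks and C3-H8 forms. C8-C3 rises to a double bond, and N6-C3 drops to a single bond. The reacting atoms C8, H8 and C3 make a ring of three atoms at the saddle point.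

On the barrier, the forecaster argued in two directions. It reasoned that the donation from nitrogen would stabilise the reactant, so that the orbital meant to receive H8 would be partly filled and the climb would be raised. The forecaster also thought that the amide group on C8 would make the breaking bond readier to give up its hydrogen, and that it would stabilise the new double bond, so that the step should release a lot of energy. Weighing both, the forecaster guessed a barrier of middling height. For the geometry it expected a typical bridged shift, with H8 expected to sit slightly closer to C8 than to C3. The forecaster judged the two distances to be close enough that the transition state should count as central.

Now the calculation, geometry before energies. At the saddle point it gives lengths of 1.44 Å for C8-H8 and 1.21 Å for C3-H8 at the transition state. A note on terms: by bond order is meant the Wiberg bond order in the IAO basis, by charge the IAO charge, at B3LYP-D3(BJ)/def2-SVP on the data set's geometries. The calculation gives a bond order of 0.31 for C8-H8 at the transition state and a bond order of 0.58 for C3-H8. On how far each has come: C8-H8 stands at 66% of its change in bond order, and C3-H8 stands at 62% of its change in bond order. The two flanking bonds show a bond order of 1.38 for C8-C3 and a bond order of 1.26 for N6-C3. The charges come out as -0.30 e on C3, 0.25 e on H8 and -0.01 e on C8.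

Next the energies, and the convention for them: unless something else is named, an energy here is an electronic energy at B3LYP-D3/TZVP in the gas phase, and a barrier is counted from the reactant as the data set optimised it on its own. The saddle point and the energies, at B3LYP-D3/TZVP, come from the RGD1 data set, which assigned the saddle point to this reaction with a trained classifier and reports no path followed from it at a DFT level; ours, on the data set's geometries, are the bond orders and charges, at B3LYP-D3(BJ)/def2-SVP. The data set lists this step in the opposite direction: the side told here as the reactant is the one that it lists as the product, and the barrier told here is counted from the data set's own energies of the saddle point and of that side. For the climb the calculation gives a barrier of 63.2 kcal/mol in electronic energy at B3LYP-D3/TZVP in the gas phase (above the reactant as the data set optimised it on its own). Between the two sides it gives a -40.6 kcal/mol reaction energy in electronic energy at B3LYP-D3/TZVP in the gas phase (between the molecules of the two sides, each as the data set optimised it on its own). For the way back it gives a reverse barrier of 103.9 kcal/mol in electronic energy at B3LYP-D3/TZVP in the gas phase (above the product as the data set optimised it on its own).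

Item by item, then. On the breaking bond: the blind forecast of 1.28 Å for C8-H8 at the transition state is 0.16 Å shorter than the calculated value. On the forming bond: the forecast of 1.38 Å for C3-H8 is 0.17 Å longer than the calculated value. On the position of the saddle point: the blind forecast that the transition state would be central does not hold: the transition state is late. On the barrier: the blind forecast of 24.0 kcal/mol for the barrier in electronic energy at B3LYP-D3/TZVP in the gas phase (above the reactant as the data set optimised it on its own) lies 39.2 kcal/mol under the calculated value.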